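On seeing `CC[N+:7](=[CH2:3])[O-:6].COC(=O)C[C:2]#[C:8]C>>CC[N:7]1[CH2:3][C:8](C)=[C:2](CC(=O)OC)[O:6]1`, the forecaster reasoned that neither group on the triple bond would be conjugated with it. The step drawn here, read from left to right, is a 1,3-dipolar cycloaddition of a nitrone to an alkyne. Partner A is `[CH2:3]=[N+:7]([O-:6])CC`, which bears C3, O6 and N7, and partner B is `C[C:8]#[C:2]CC(=O)OC`, which bears C2 and C8. In partner A, C3 is doubly bonded to N7, and N7 carries O6 and an ethyl group. In partner B, C8 bears a methyl group, and C2 bears a methylene linked to the ester group. C3-C8 and O6-C2 form, and C3-N7 drops to a single bond. The triple bond C8-C2 ends up as a double bond. The product `CC[N:7]1[CH2:3][C:8](C)=[C:2](CC(=O)OC)[O:6]1` has a ring of five atoms: N7, C3, C8, C2 and O6.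

The forecaster reasoned that the nitrone would have to bend its end groups and that the alkyne would have to bend away from straight. It reasoned that the lack of conjugation would bring no strong lowering of the barrier. The forecaster inferred a figure for the barrier above the complex from these costs. The forecaster reasoned that C3 would be the softer and more reactive end of the nitrone. C3-C8 should then be the shorter of the two forming bonds at the transition state, and O6-C2 should stand at the greater distance. The forecaster guessed each of the two lengths from distances it thought typical of additions of this kind. The forecaster expected ring formation to release a great deal of energy. It reasoned that the transition state should therefore lie early, with both new bonds still long and the alkyne only partly bent.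

Two things now need numbers from the calculation: the height of the climb and the shape of the structure at its top. From here on, energies are given in electronic energy at PBE0-D3(BJ)/def2-TZVP//B3LYP-D3(BJ)/def2-SVP in the gas phase and a barrier is counted from the complex of the two partners, unless something else is named. The first question is what it costs to bring the two molecules into the shape they have at the top. The electronic distortion energy of partner B at B3LYP-D3(BJ)/def2-SVP in the gas phase, 12.0 kcal/mol, is smaller than that of partner A, 14.2 kcal/mol. The energy won back as the two distorted molecules meet completes the account: the 14.2 kcal/mol of electronic energy to distort partner A, the 12.0 kcal/mol of electronic energy to distort partner B and the electronic interaction energy of -20.5 kcal/mol between them add up to the barrier of 5.7 kcal/mol in electronic energy above the separated molecules at B3LYP-D3(BJ)/def2-SVP in the gas phase. Starting from the complex, the step faces a 17.5 kcal/mol barrier in electronic energy above the complex of the two partners at PBE0-D3(BJ)/def2-TZVP//B3LYP-D3(BJ)/def2-SVP in the gas phase. The blind forecast of 16.0 kcal/mol for the barrier in electronic energy above the complex of the two partners at PBE0-D3(BJ)/def2-TZVP//B3LYP-D3(BJ)/def2-SVP in the gas phase proved 1.5 kcal/mol too low, which counts as a hit.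

Turning to the orbitals of the two partners, the gap from the HOMO of partner A to the LUMO of partner B at B3LYP-D3(BJ)/def2-SVP, 6.3 eV, and the gap from the HOMO of partner B to the LUMO of partner A at B3LYP-D3(BJ)/def2-SVP, 6.2 eV, are about the same. The shape at the top comes next, beginning with the carbon end of the nitrone. The optimised saddle point has C3-C8 measuring 2.16 Å at the transition state. The forecast of 2.22 Å for C3-C8 proved 0.06 Å too long, which counts as a hit. At the oxygen end of the nitrone, the same structure shows O6-C2 measuring 2.14 Å. The forecast of 2.35 Å for O6-C2 proved 0.21 Å too long. For comparison, the finished ring has C3-C8 measuring 1.51 Å at the product end of the path and O6-C2 measuring 1.37 Å.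

Distances alone leave open how far the electrons have moved between the two ends of the path. By bond order is meant the Wiberg bond order in the IAO basis, by charge the IAO charge, at B3LYP-D3(BJ)/def2-SVP. The saddle point carries C3-C8 with a bond order of 0.36 at the transition state and O6-C2 with a bond order of 0.30. The bonds that the partners bring show C3-N7 with a bond order of 1.39, C8-C2 with a bond order of 2.42 and N7-O6 with a bond order of 1.22. On the nitrone oxygen, the path runs from a charge of -0.52 e on O6 at the reactant end of the path to a charge of -0.45 e on O6 at the transition state. On the nitrone carbon, it runs from a charge of -0.26 e on C3 at the reactant end of the path to a charge of -0.19 e on C3 at the transition state. Seen as whole molecules, the structure holds a net charge of 0.01 e on partner A at the transition state and a net charge of -0.01 e on partner B at the transition state.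

Set against both ends of the path, the bond orders give a position. C3-C8 has made 36% of its change in bond order at the transition state, and O6-C2 has made 29% of its change in bond order. The two forming bonds have made 32% of their change in bond order on average. The calculation also gives a synchronicity of 0.89 at the transition state. As for where the saddle point lies along the path, the blind forecast that the transition state would be early holds: this is an early transition state.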